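`CN(C)C(=O)[C@:7]1(C)[CH2:4][O:9][C:3]1=O>>CN(C)C(=O)[C:7](C)=[CH2:4].O=[C:3]=[O:9]`

`C[C@@:7]1(CC#N)[CH2:4][O:9][C:3]1=O>>C[C:7](CC#N)=[CH2:4].O=[C:3]=[O:9]`

One class holds both reactions shown: taken from left to right as drawn, either one is a loss of carbon dioxide from a beta-lactone ([2+2] cycloreversion to an alkene).

The dimethylcarbamoyl member and the cyanomethyl member share one kind of ring on the left-hand side: a beta-lactone, a four-membered ring of three carbons and one oxygen, with a carbonyl group at one of the ring carbons. Around the ring the atoms run C7, C4, O9, C3. C3 is the carbonyl carbon, C4 is a methylene carbon, and C7 carries a methyl group and the varied group. On the right-hand side of each member stand two separate molecules, and C7-C3 and C4-O9 are lost. C3 and O9 now belong to carbon dioxide, in which O9-C3 is a double bond. C7 and C4 belong to an alkene, in which C7-C4 is a double bond. Both of these bonds are single on the left-hand side.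

The one changed group sits on C7, an atom whose bonds change, on both sides of each reaction. In the dimethylcarbamoyl member, its carbonyl carbon is bonded directly to C7. In the cyanomethyl member, a methylene carbon is bonded to C7, and the cyano group stands on that methylene carbon, next to C7.

What is compared throughout is the reaction energy at B3LYP-D3(BJ)/def2-SVP in the gas phase; the structures of reactants and products were optimised once, at B3LYP-D3(BJ)/def2-SVP, and their harmonic frequencies come from that level too; reaction energies are ranked with their signs, the more negative being the lower, and not ranked at 1.0 kcal/mol or less apart; either member's reaction energy is a difference between the separate, relaxed molecules of the two sides: right-hand side less left-hand side; free energy is meant at 298.15 K, with each molecule as an ideal gas at 1 atm; both reactions split one molecule into two; the entropy gained with the new free motion enters only the free energy, with a minus sign.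

For the reaction energy in electronic energy the calculation returns -9.7 kcal/mol for the dimethylcarbamoyl member and -12.1 kcal/mol for the cyanomethyl member; the cyanomethyl member's reaction energy is the lower of the two, by 2.4 kcal/mol.

The dimethylcarbamoyl member's reaction energy in free energy amounts to -24.5 kcal/mol, the cyanomethyl member's to -26.2 kcal/mol: the cyanomethyl member is lower in reaction energy by 1.7 kcal/mol.

Subtracting the dimethylcarbamoyl member's reaction energy from the cyanomethyl member's gives the energy of a formal exchange: the cyanomethyl member's reaction forwards, the dimethylcarbamoyl member's backwards.

On going from electronic energy to free energy the reaction energy of the dimethylcarbamoyl member shifts by -14.8 kcal/mol, the one of the cyanomethyl member by -14.1 kcal/mol; the difference between the two changes by 0.7 kcal/mol, from -2.4 kcal/mol to -1.7 kcal/mol.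

Within the class (196 counted pairs from 106 reactions), the median shift of a reaction energy is 13.7 kcal/mol in size, the median change of a difference 0.4 kcal/mol; eight in ten differences change by 0.7 kcal/mol or less; 140 pairs can be ranked in electronic energy, and in free energy the ranking is unchanged in 133, reversed in none and lost, as too close, in 7; this pair was itself counted.

On a further pair from this class, the difference in electronic energy is kept as the estimate in free energy, with 0.7 kcal/mol either way covering eight cases out of ten; in 133 of the 140 ranked pairs the lower member stays the same; single reaction energies are shifted at least twice as much, 13.7 kcal/mol against 0.4 kcal/mol in the median; the 0.7 kcal/mol reflects how the differences scatter, not how accurate the harmonic treatment is.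

Held against that rule, this pair's difference changes by 0.7 kcal/mol, within the rule's 0.7 kcal/mol; in electronic energy as in free energy, the lower reaction energy belongs to the cyanomethyl member.

How often such an estimate holds was counted on some computed cases of the class; for further cases it may hold less often.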